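What, precisely, is drawn? Look at the structures before any number. The reaction is `Clc1ccc([C:6]#[N+:4][S-:2])cc1.COC(=O)[CH:3]=[CH2:7]>>COC(=O)[C@H:3]1[C:6](c2ccc(Cl)cc2)=[N:4][S:2][CH2:7]1`.

On the left, C6 carries a chlorophenyl group and is drawn with a triple bond to N4. N4 bears a positive formal charge, and S2, bonded to N4 alone, bears a negative one. What sits on the other partner? C3 carries the ester group and is drawn with a double bond to C7, and C7 is a methylene end with two hydrogens and no other group. Which atom meets which? The labels say that C6 joins C3 and S2 joins C7, so the carbon with the chlorophenyl group and the carbon with the ester group end up as neighbours in the ring. The step drawn here, read from left to right, is a 1,3-dipolar cycloaddition of a nitrile sulfide to an alkene.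

What must change? Two bonds form, C6-C3 and S2-C7. C3-C7 drops to a single bond. C6-N4 is drawn triple on the left and double on the right. The product as drawn holds a five-membered ring of three carbons, one nitrogen and one sulfur. The drawing stops there: it says nothing on how high the path climbs, where its transition state lies, or how the two new bonds share out their change. Those are questions for the calculation, and each gets its answer in turn.

Every number needs its terms. Barriers are counted from the complex of the two partners; unless something else is named they are given in electronic energy, in the gas phase, at B3LYP-D3(BJ)/def2-SVP. Bond orders are Wiberg bond orders in the IAO basis.

Where on the path does the transition state lie? The transition state comes at 43% of the stretch of the path in which the bonds change, and judged by how far the bond changes have come, the transition state is early.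

What do C6 and C3, and S2 and C7, show there? 43% into the stretch of the path in which the bonds change, the electronic energy at B3LYP-D3(BJ)/def2-SVP in the gas phase stands at 9.8 kcal/mol above the complex of the two partners; C6-C3 is 2.32 Å long (bond order 0.25), S2-C7 is 2.52 Å long (0.36).

And how high is the climb itself? The climb comes out as a barrier of 9.8 kcal/mol in electronic energy above the complex of the two partners at B3LYP-D3(BJ)/def2-SVP in the gas phase. Beside it stands a barrier of 11.2 kcal/mol in electronic energy above the complex of the two partners at ωB97M-V/def2-TZVP//B3LYP-D3(BJ)/def2-SVP in the gas phase.

Do the two new bonds change together or one after the other? C6-C3 is half changed at 59% of the stretch of the path in which the bonds change, and S2-C7 is half changed at 53% of that stretch.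

In how many stages does the path run? The path runs in one stage.

What do the same two atom pairs, C6 with C3 and S2 with C7, show further on? 96% into the stretch of the path in which the bonds change, the electronic energy at B3LYP-D3(BJ)/def2-SVP in the gas phase stands at 22.7 kcal/mol below the complex of the two partners; C6-C3 is 1.63 Å long (bond order 0.90), S2-C7 is 2.01 Å long (0.91). The point at 96% of that stretch is not the path's end: its energy stands 10.2 kcal/mol above the minimum at the product end of the path. Over the whole step the calculation gives a -32.9 kcal/mol reaction energy in electronic energy between the minima at the two ends of the path at B3LYP-D3(BJ)/def2-SVP in the gas phase. For steps of this kind the more reliable ωB97M-V/def2-TZVP puts the reaction energy about 10 kcal/mol lower than B3LYP-D3(BJ)/def2-SVP does, which would make it about -43 kcal/mol for this step.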